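`CC[c:4]1o[cH:2][cH:3][cH:9]1.C/[CH:6]=[CH:1]/C=O>>CC[C@@:4]12O[C@@H:2]([CH:3]=[CH:9]1)[C@@H:6](C)[C@@H:1]2C=O`

`CO[c:4]1o[cH:2][cH:3][cH:9]1.C/[CH:6]=[CH:1]/C=O>>CO[C@@:4]12O[C@@H:2]([CH:3]=[CH:9]1)[C@@H:6](C)[C@@H:1]2C=O`

The two reactions shown share their class: either one, taken from left to right as drawn, is a Diels-Alder reaction.

In both the ethyl member and the methoxy member, the left-hand side holds a five-membered ring of one oxygen and the carbons C2, C3, C9 and C4, with the oxygen between C2 and C4. Beside it stands the same second molecule, an aldehyde whose double bond C1-C6 carries the formyl group on C1 and a methyl group on C6. The right-hand side of each is one bicyclic molecule: a six-membered carbon ring of C1, C6, C2, C3, C9 and C4, bridged between C2 and C4 by the oxygen. C4-C1 forms and C2-C6 forms. No bond breaks. C1-C6 drops to a single bond, C4-C9 drops to a single bond, C3-C2 drops to a single bond, and C9-C3 rises to a double bond. The one group that differs is the substituent on C4: an ethyl group in the ethyl member, and a methoxy group, bonded through its oxygen, in the methoxy member. On both sides it sits directly on C4, an atom whose bonds change: on the left-hand side beside the ring oxygen, on the right-hand side at the bridgehead that carries the new bond C4-C1.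

What is compared throughout is the reaction energy at B3LYP-D3(BJ)/def2-SVP in the gas phase; right-hand side less left-hand side, taken between the separate, relaxed molecules of the two sides: that is either member's reaction energy; which member has the lower, that is the more negative, reaction energy is said only for differences above 1.0 kcal/mol; reactants and products keep the structures optimised at B3LYP-D3(BJ)/def2-SVP, where their harmonic frequencies are computed as well; the conditions behind a free energy are an ideal gas at 1 atm for each molecule, and 298.15 K; a product that is one molecule has less free motion than the two reactants had, and only the free energy counts that loss of entropy.

The ethyl member's reaction energy in electronic energy amounts to -5.4 kcal/mol, the methoxy member's to -8.9 kcal/mol; the methoxy member's reaction energy is the lower of the two, by 3.5 kcal/mol.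

In free energy the ethyl member shows a reaction energy of 12.8 kcal/mol, the methoxy member one of 8.3 kcal/mol: a difference of 4.5 kcal/mol, and the methoxy member lies lower.

Subtracting the ethyl member's reaction energy from the methoxy member's gives the energy of a formal exchange: the methoxy member's reaction forwards, the ethyl member's backwards.

The ethyl member's reaction energy shifts by +18.2 kcal/mol between electronic energy and free energy; the methoxy member's shifts by +17.2 kcal/mol; the difference was -3.5 kcal/mol and becomes -4.5 kcal/mol: a change of 1.0 kcal/mol.

For this class the count runs over 3,577 pairs, which draw on 3,821 reactions: one reaction energy shifts by 18.9 kcal/mol and a pair's difference by 0.4 kcal/mol (median sizes); in eight pairs out of ten the difference changes by 0.8 kcal/mol at most; a lower member can be named in electronic energy in 2,301 pairs: in free energy the same member is lower in 2,071, the other in none, and the call is too close in 230; this pair is part of that count.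

For one more pair from the class, take the difference as it stands in electronic energy and use that value in free energy: eight pairs out of ten stay within 0.8 kcal/mol; the ranking is kept in 2,071 of 2,301 ranked pairs; the 0.4 kcal/mol of a difference compares with 18.9 kcal/mol for a reaction energy on its own: at least double; whether the harmonic treatment is right in itself, these counts do not say.

Carried over unchanged, this pair's difference would be off by 1.0 kcal/mol, outside the 0.8 kcal/mol allowed; the ranking is the same both times: the methoxy member lies lower in electronic energy and in free energy.

How often such an estimate holds was counted on some computed cases of the class; for further cases it may hold less often.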